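We start with the bonds to be made and broken in `[H]/[N:9]=[N+:8](/C)[CH-:2]C.[CH4:6]>>C[CH:2]([N:8](C)[NH2:9])[CH3:6]`. Two bonds form, C2-C6 and N9-H6, and one breaks, C6-H6. N8-N9 drops to a single bond. Let us read the partners off the board. C2 carries a methyl group and a formal negative charge, N8 carries a methyl group and a formal positive charge, and N9 carries one hydrogen. Methane passes H6 to N9, and its carbon C6 ends up on C2. The product is neutral, with two hydrogens on N9.

At the saddle point the reacting atoms form a ring of five atoms: C2, N8, N9, H6 and C6. We locate that saddle point and the minima on both sides at B3LYP-D3(BJ)/def2-SVP, and every other level here is a single point on those geometries. How high is the barrier at each level? How far apart do the numbers lie for this one saddle point? And what does the dispersion term contribute?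

Before any number, energies are given in electronic energy at B3LYP-D3(BJ)/def2-SVP in the gas phase, unless something else is named, and a barrier is counted from the separated molecules. Our reference on the board is a 39.6 kcal/mol barrier in electronic energy above the separated molecules at B3LYP-D3(BJ)/def2-SVP in the gas phase. We write beside it a 44.2 kcal/mol barrier in electronic energy above the separated molecules at B3LYP/def2-SVP//B3LYP-D3(BJ)/def2-SVP in the gas phase. The third entry in our column is a 43.6 kcal/mol barrier in electronic energy above the separated molecules at M06-2X/def2-TZVP//B3LYP-D3(BJ)/def2-SVP in the gas phase.

Now the shifts, taken in the same order, beginning with the dispersion term. At B3LYP-D3(BJ)/def2-SVP, in electronic energy, the D3(BJ) dispersion term lowers the barrier, counted from the separated molecules, by 4.5 kcal/mol. That leaves the last entry in our column. Set against B3LYP-D3(BJ)/def2-SVP, M06-2X/def2-TZVP//B3LYP-D3(BJ)/def2-SVP raises the barrier, counted from the separated molecules, by 4.0 kcal/mol, both in electronic energy in the gas phase.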